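Student: How far does the barrier of this rearrangement depend on the level at which it is evaluated?

Tutor: Begin with the bonds, read from `CO[C:1]([O:5][C@H:6](C1CCC1)[CH:2]=[CH2:3])=[CH2:8]>>CO[C:1](=[O:5])[CH2:8][CH2:3]/[CH:2]=[CH:6]/C1CCC1`. C8-C3 forms, and O5-C6 breaks. Around them the drawn multiple bonds shift place. C1-O5 rises to a double bond and C6-C2 rises to a double bond. C8-C1 drops to a single bond and C2-C3 drops to a single bond. The reactant `[CH2:3]=[CH:2][C@H:6]([O:5][C:1](=[CH2:8])OC)C1CCC1` carries a cyclobutyl group on C6 and a methoxy group on C1; both groups are still there, untouched, in the product `CO[C:1](=[O:5])[CH2:8][CH2:3]/[CH:2]=[CH:6]/C1CCC1`, where C1 has become the carbon of a methyl ester. At the saddle point the reacting atoms C1, O5, C6, C2, C3 and C8 form a ring of six atoms, and its shape is a boat.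

Now to your question. The saddle point and the minima on both sides were optimised at B3LYP-D3(BJ)/def2-SVP, and the other levels are single points on those geometries. A word on the convention comes before any energy: what follows is electronic energy at B3LYP-D3(BJ)/def2-SVP in the gas phase wherever nothing else is named, with each barrier counted from the reactant at its lowest located minimum. How high is the climb at the geometry's own level? The optimised structures yield a 20.8 kcal/mol barrier in electronic energy above the reactant at its lowest located minimum at B3LYP-D3(BJ)/def2-SVP in the gas phase.

What does each of the other levels make of the same climb? Going through them by name, the single points start with a 20.5 kcal/mol barrier in electronic energy above the reactant at its lowest located minimum at B3LYP/6-31G(d)//B3LYP-D3(BJ)/def2-SVP in the gas phase. Next stands a 27.6 kcal/mol barrier in electronic energy above the reactant at its lowest located minimum at M06-2X/6-31G(d)//B3LYP-D3(BJ)/def2-SVP in the gas phase. Then there is a 22.1 kcal/mol barrier in electronic energy above the reactant at its lowest located minimum at PBE0-D3(BJ)/def2-TZVP//B3LYP-D3(BJ)/def2-SVP in the gas phase. After that we have a 26.0 kcal/mol barrier in electronic energy above the reactant at its lowest located minimum at ωB97M-V/def2-TZVP//B3LYP-D3(BJ)/def2-SVP in the gas phase. The list closes with a 25.3 kcal/mol barrier in electronic energy above the reactant at its lowest located minimum at ωB97X-D/def2-TZVP//B3LYP-D3(BJ)/def2-SVP in the gas phase.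

How much energy is set free between the two sides? At the geometry's own level the calculation finds a reaction energy in electronic energy between the separate, relaxed molecules of the two sides at B3LYP-D3(BJ)/def2-SVP in the gas phase that comes to -34.8 kcal/mol.

Now the shifts, in the same order of levels. Set against B3LYP-D3(BJ)/def2-SVP, B3LYP/6-31G(d)//B3LYP-D3(BJ)/def2-SVP moves the barrier, counted from the reactant at its lowest located minimum, by 0.3 kcal/mol, which counts as about the same, both in electronic energy in the gas phase. Set against B3LYP-D3(BJ)/def2-SVP, M06-2X/6-31G(d)//B3LYP-D3(BJ)/def2-SVP raises the barrier, counted from the reactant at its lowest located minimum, by 6.8 kcal/mol, both in electronic energy in the gas phase. Set against B3LYP-D3(BJ)/def2-SVP, PBE0-D3(BJ)/def2-TZVP//B3LYP-D3(BJ)/def2-SVP raises the barrier, counted from the reactant at its lowest located minimum, by 1.3 kcal/mol, both in electronic energy in the gas phase. Set against B3LYP-D3(BJ)/def2-SVP, ωB97M-V/def2-TZVP//B3LYP-D3(BJ)/def2-SVP raises the barrier, counted from the reactant at its lowest located minimum, by 5.2 kcal/mol, both in electronic energy in the gas phase. Set against B3LYP-D3(BJ)/def2-SVP, ωB97X-D/def2-TZVP//B3LYP-D3(BJ)/def2-SVP raises the barrier, counted from the reactant at its lowest located minimum, by 4.5 kcal/mol, both in electronic energy in the gas phase.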